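What could the forecaster see? Only the drawn structures, the bonds that change, the level, the medium and what was asked. What could it not see? Any number of the calculation. The reaction as drawn is `COC[N:7]=[N+:9]=[N-:4].CC(=O)c1ccc([C:3]#[CH:8])cc1>>COC[n:7]1[n:9][n:4][c:3](-c2ccc(C(C)=O)cc2)[cH:8]1`.

As drawn, from left to right, this step is a 1,3-dipolar cycloaddition of an azide to an alkyne.

Partner A is `COC[N:7]=[N+:9]=[N-:4]`, which bears N4, N7 and N9, and partner B is `[CH:8]#[C:3]c1ccc(C(C)=O)cc1`, which bears C3 and C8. What can be read off these drawings? N7 carries the methoxymethyl group, N9 is the central nitrogen and N4 is the terminal one. C8 is the alkyne carbon that bears hydrogen, and C3 bears the aryl ring, which has an acetyl group at its para position. Two bonds form, N7-C8 and N4-C3, and a ring of five atoms closes through N7, N9, N4, C3 and C8.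

What would someone need to estimate from this? The height of the climb comes to mind before anything else. The forecaster reasoned that both fragments would have to bend out of their linear geometries and that the azide would have to distort. It thought that the acetyl group would pull electron density from the alkyne and ease the climb a little.

What about the two forming bonds? The forecaster reasoned that C8 would be the more electrophilic end and that the aryl group on C3 would hinder approach, so N7-C8 should be the shorter distance and N4-C3 the longer. And where on the path should the saddle point lie? The forecaster expected a central transition state, roughly midway along the reaction coordinate.

Now the calculation, one question at a time. Does a single saddle point connect the two ends? The path runs in one stage, and the saddle point has a single imaginary frequency of 410i cm-1.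

Energies are given in free energy (harmonic, 1 atm) at ωB97M-V/def2-TZVP//B3LYP-D3(BJ)/def2-SVP in the gas phase and a barrier is counted from the complex of the two partners, unless something else is named. What separates the two ends of the path? The step comes with a -61.6 kcal/mol reaction energy between the minima at the two ends of the path, in free energy (harmonic, 1 atm) at ωB97M-V/def2-TZVP//B3LYP-D3(BJ)/def2-SVP in the gas phase.

And the climb itself, how firmly can it be stated when the method changes? One set of structures, the saddle point and the minima on both sides as optimised at B3LYP-D3(BJ)/def2-SVP, gives a barrier in free energy (harmonic, 1 atm) above the complex of the two partners in the gas phase of 22.2 kcal/mol at B3LYP-D3(BJ)/def2-SVP, 24.6 kcal/mol at B3LYP-D3(BJ)/def2-TZVP, 23.6 kcal/mol at PBE0-D3(BJ)/def2-TZVP, 28.0 kcal/mol at ωB97X-D/def2-TZVP and 26.2 kcal/mol at ωB97M-V/def2-TZVP.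

The blind forecast of 27.0 kcal/mol for the barrier in free energy (harmonic, 1 atm) above the complex of the two partners at ωB97M-V/def2-TZVP//B3LYP-D3(BJ)/def2-SVP in the gas phase lies 0.8 kcal/mol over the calculated value and counts as a hit.

Next, the geometry of the saddle point, bond by bond. The optimised structure has an N7-C8 distance of 2.12 Å at the transition state.

The forecast of 2.18 Å for N7-C8 is 0.06 Å longer than the calculated value and counts as a hit.

The other new bond comes to an N4-C3 distance of 2.28 Å.

The forecast of 2.30 Å for N4-C3 is 0.02 Å longer than the calculated value and counts as a hit.

Set side by side, N7-C8 at the transition state, 2.12 Å, is shorter than N4-C3, 2.28 Å. Where do these two bonds end up? The product end of the path has an N7-C8 distance of 1.36 Å at the product end of the path and an N4-C3 distance of 1.37 Å.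

How is the motion across the saddle point shared out? N7-C8 makes up 45% of the stretching of the two forming bonds in the imaginary mode, and N4-C3 makes up 55% of the stretching of the two forming bonds in the imaginary mode.

What bonding goes with these distances? Bond orders are Wiberg bond orders in the IAO basis and charges are IAO charges, at B3LYP-D3(BJ)/def2-SVP. For the new bonds, the bond order of N7-C8 at the transition state, 0.31, and that of N4-C3, 0.26, are about the same. Inside the partners, the saddle point carries a bond order of 1.43 for N7-N9 at the transition state, a bond order of 2.17 for N9-N4 and a bond order of 2.48 for C8-C3.

Does charge cross between the partners on the way up? Partner A has given up 0.04 e of charge at the transition state, and partner B has taken up 0.04 e of charge at the transition state. Which frontier pairing lies closer in energy? The gap from the HOMO of partner B to the LUMO of partner A at B3LYP-D3(BJ)/def2-SVP, 6.0 eV, is larger than the gap from the HOMO of partner A to the LUMO of partner B at B3LYP-D3(BJ)/def2-SVP, 5.2 eV.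

One question remains: how much of the whole change in bonding has happened at the saddle point? N7-C8 stands at 24% of its change in bond order at the transition state, and N4-C3 stands at 20% of its change in bond order. The two forming bonds have made 22% of their change in bond order on average.

On the place of the saddle point along the path, the blind forecast that the transition state would be central does not hold: the transition state is early.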